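`O=[C:1]=[CH:5]Br.FC(F)C[CH:6]=[O:2]`

One group is swapped, on C5: bromo in `O=C=CBr`, methyl in `CC=C=O`. Everything else stays put, and the partner in both reactions is the aldehyde `O=CCC(F)F`. The bromo reaction, with its labels, is `O=[C:1]=[CH:5]Br.FC(F)C[CH:6]=[O:2]>>O=[C:1]1[C@@H:5](Br)[C@H:6](CC(F)F)[O:2]1`. Note where the group sits: on a reacting atom, one that gains a bond, and it stays on that atom in the product. C5-C6 forms and C1-O2 forms. C5-C1 drops to a single bond, and C6-O2 drops to a single bond. The atoms C1, C5, C6 and O2 close into one ring.

Open questions about the swap: how high is the barrier with each group? What do the two new bonds look like at each saddle point? Where does the step end?

Energies now: for these notes, barriers are counted from the separated molecules; unless something else is named they are given in electronic energy, in the gas phase, at ωB97M-V/def2-TZVP//B3LYP-D3(BJ)/def2-SVP. In the calculation, going from the bromo member to the methyl member raises the barrier in electronic energy above the separated molecules at ωB97M-V/def2-TZVP//B3LYP-D3(BJ)/def2-SVP in the gas phase by 1.9 kcal/mol, from 20.3 kcal/mol to 22.2 kcal/mol. For comparison, the barrier in electronic energy above the separated molecules at B3LYP-D3(BJ)/def2-SVP in the gas phase for the bromo member, 14.7 kcal/mol, is lower than that for the methyl member, 17.2 kcal/mol.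

Now the two transition states, side by side. The group sits on C5. The bond to ask about next is the one that C5 makes to C6. How long is it at each saddle point? C5-C6 at the transition state of the methyl member, 2.31 Å, is shorter than that bond at the transition state of the bromo member, 2.38 Å. Then the other new bond, where the carbon next to C5 meets the aldehyde oxygen. What is its length? C1-O2 at the transition state of the bromo member, 1.72 Å, is shorter than that bond at the transition state of the methyl member, 1.80 Å.

Next, bond order: by bond order is meant the Wiberg bond order in the IAO basis, at B3LYP-D3(BJ)/def2-SVP. How far have the two forming bonds come at each saddle point? The mean share of their change in bond order that the two forming bonds have made at the transition state of the bromo member, 37%, and that at the transition state of the methyl member, 37%, are about the same. As for where the saddle points sit on the path, the transition state is early in both members. How evenly do the two bonds change? The synchronicity at the transition state of the methyl member, 0.89, is larger than that at the transition state of the bromo member, 0.76.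

And the end of the step, with the ring closed in each member? The reaction energy in electronic energy between the separate, relaxed molecules of the two sides at ωB97M-V/def2-TZVP//B3LYP-D3(BJ)/def2-SVP in the gas phase for the bromo member, -37.1 kcal/mol, and that for the methyl member, -36.2 kcal/mol, are about the same.

Does the C1-O2 distance at the transition state go along with the barrier in this pair?

In this pair the lower barrier in electronic energy above the separated molecules at ωB97M-V/def2-TZVP//B3LYP-D3(BJ)/def2-SVP in the gas phase goes with the shorter C1-O2 distance at the transition state.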